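`CC(C)(C)C[CH2:5][C:1](=O)[CH:2]=[N+:7]=[N-:9]`

A ketone carbonyl at C1 and a diazo group at C2 are neighbours in the reaction as drawn, `CC(C)(C)C[CH2:5][C:1](=O)[CH:2]=[N+:7]=[N-:9]>>CC(C)(C)C[CH2:5][CH:2]=[C:1]=O.[N:7]#[N:9]`. The step drawn here, read from left to right, is a Wolff rearrangement. On the left stands one molecule, a diazo ketone. Its carbonyl carbon C1 carries the oxygen, the methylene carbon C5 and C2. C2 carries one hydrogen and the diazo nitrogen N7, which bears the formal positive charge, while the terminal nitrogen N9 bears the formal negative charge. A further methylene links C5 to a tert-butyl group. On the right stand two molecules. One is a ketene, in which C2 carries the hydrogen and C5, and C1 has the oxygen and C2 as its two neighbours. The other is dinitrogen, made up of N7 and N9 and free of formal charge. C5 passes from C1 to C2: C5-C2 is the new bond on the product side, and C5-C1 is gone. C2-N7 is gone as well, and N7 leaves with N9. C1-C2, a single bond on the left, rises to a double bond. N7-N9, drawn double on the left, is triple in dinitrogen. All energies are electronic energies in the gas phase; the two levels differ in how the energy is computed, not in the structures: the geometries are those of B3LYP-D3(BJ)/def2-SVP; each reaction energy is taken between the separate, relaxed molecules of the two sides. The reaction energy of this step is -21.2 kcal/mol at B3LYP-D3(BJ)/def2-SVP, -32.3 kcal/mol at ωB97M-V/def2-TZVP, a shift of -11.1 kcal/mol. In this class, with 110 steps counted, the same change of level shifts the reaction energy by -11.2 kcal/mol in the median, by -12.1 kcal/mol to -10.9 kcal/mol in eight of ten; this step, one of those counted, lies inside that span. As to a further step of the class, take 11.2 kcal/mol off its reaction energy at B3LYP-D3(BJ)/def2-SVP to estimate the one at ωB97M-V/def2-TZVP, allowing 0.9 kcal/mol (how far that span reaches from its median); the margin tells how well the one level can stand in for the other in this class, not how accurate either is. Worked on this step, -21.2 kcal/mol less 11.2 kcal/mol makes -32.4 kcal/mol, where ωB97M-V/def2-TZVP gives -32.3 kcal/mol; the two values lie 0.1 kcal/mol apart, inside the margin.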